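Start with the groups on the reacting atoms, straight off the drawing of `C[Si](C)(C)CO[C:9]([N:7](C)[SiH3:6])=[O:2]>>C[Si](C)(C)CO/[C:9](=[N:7]\C)[O:2][SiH3:6]`: N7 carries a methyl group and the silyl group Si6, which has three hydrogens on it, and its third bond goes to the carbonyl carbon C9. C9 has O2 as its carbonyl oxygen, and its remaining single bond goes to a second oxygen, unlabelled, which is joined to a methylene carbon that carries a trimethylsilyl group. As drawn, from left to right, this step is a 1,3-shift of a silyl group from nitrogen to oxygen.

The reactant is a carbamate with no hydrogen on N7. It holds two silicon atoms, and they need keeping apart in my notes: Si6 is the one bound to N7, and the trimethylsilyl silicon sits out at the end of the alkoxy chain, where none of its bonds change. Neither molecule as drawn has a ring, and neither has a formal charge. The two are isomers. Four atoms take part in the bond changes: Si6, N7, C9 and O2. Si6-N7 breaks and Si6-O2 forms. N7-C9 rises to a double bond, and C9-O2 drops to a single bond. The methyl group on N7 and the alkoxy chain on C9 stay where they are drawn. What is new in `C/[N:7]=[C:9](/[O:2][SiH3:6])OC[Si](C)(C)C` is a carbon-nitrogen double bond and a silicon-oxygen bond: N7 now bears only its methyl group and C9, and O2 now links C9 to the silyl group.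

Both barriers are electronic energies in the gas phase, counted from the reactant at its lowest located minimum, on geometries from B3LYP-D3(BJ)/def2-SVP. -2.2 kcal/mol: by so much this step's barrier moves from B3LYP-D3(BJ)/def2-SVP, 19.7 kcal/mol, to ωB97M-V/def2-TZVP, 17.5 kcal/mol. Of its class 92 steps are computed alike: for them that move has a median of -2.1 kcal/mol, and eight of ten lie between -3.6 kcal/mol and -1.5 kcal/mol: this step lies inside that span. For a next step of this class computed alike: add the class's median to the barrier at B3LYP-D3(BJ)/def2-SVP and allow for 1.5 kcal/mol: in eight of ten or more of these steps the sum lay that near the barrier at ωB97M-V/def2-TZVP. For this step the sum is 17.6 kcal/mol and the barrier at ωB97M-V/def2-TZVP 17.5 kcal/mol: 0.1 kcal/mol apart, within the allowance; taken as it is, the barrier at B3LYP-D3(BJ)/def2-SVP misses that at ωB97M-V/def2-TZVP by 2.2 kcal/mol; this step is one of the 92 steps counted.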